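Student: In `C/[C:1](N)=[CH:3]/C[CH:4]=[O:2]>>C[C@:1]1(N)[O:2][C@H:4]2C[C@H:3]21`, which bonds have to be made and which broken among C4-C3, C1-O2, C1-C3 and C4-O2, and what margin do I keep on the barrier of a step like this?

Tutor: A class here gathers steps in which the same bonds change; in this step a carbon-carbon bond forms, a carbon-oxygen bond forms, a carbon-carbon double bond becomes a single bond and a carbon-oxygen double bond becomes a single bond; its fellow members are steps that start from one molecule, from a public data set, recomputed here. In the steps of one class the same bonds change and the same ones share an atom; the members have at most 9 non-hydrogen atoms.

The reactant is an open chain of five carbons. A methyl group ends the chain at C1, and C1 also bears an amino group. C1 is double-bonded to C3, which carries one hydrogen and a methylene carbon. That methylene links C3 to C4, the carbon of an aldehyde group, which carries one hydrogen and is double-bonded to O2.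

Two bonds form in this step: C4-C3 joins the aldehyde carbon to the alkene carbon that bears the hydrogen, and C1-O2 joins the aldehyde oxygen to the alkene carbon that bears the amino and methyl groups. C1-C3 drops to a single bond, and C4-O2 drops to a single bond. At the saddle point, C1, C3, C4 and O2 form a ring of four atoms.

The product has two new rings that share C4-C3: a three-membered ring through the methylene carbon, and a second ring through C1, O2, C4 and C3. C1 now bears four single bonds, to methyl, amino, O2 and C3.

The two barriers are taken from the minimum at the reactant end of the path; one level serves throughout, B3LYP-D3(BJ)/def2-SVP in the gas phase, for geometries and harmonic frequencies too; in this class one molecule passes through the saddle point. To the electronic barrier is added the change in zero-point energy, the energy that a molecule's vibrations keep even at absolute zero. This step's barrier: 56.4 kcal/mol in electronic energy, 55.2 kcal/mol with zero-point energy; the correction is -1.2 kcal/mol. 107 steps counted for the class: a median correction of -1.6 kcal/mol, four in five between -2.5 kcal/mol and -1.0 kcal/mol; this step's correction lies inside that range. An estimate for a further step of the class: its electronic barrier with 1.6 kcal/mol taken off, give or take 0.9 kcal/mol; at least four counted steps in five bear that out. Here: 54.8 kcal/mol with the median correction, 55.2 kcal/mol by the calculation: 0.4 kcal/mol apart, inside the margin.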